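On seeing the two structures, the forecaster thought of a cycloaddition in a single step, with a three-atom dipole meeting a two-carbon alkene. Partner A is `[CH2:6]=[S+:7][O-:2]`, which bears O2, C6 and S7, and partner B is `[CH2:8]=[CH:3]C(=O)OC`, which bears C3 and C8.

Drawn out, partner A has C6 doubly bonded to S7. S7 carries the formal plus charge, and O2 on its other side carries the formal minus. Partner B is a plain alkene: C8 is the bare methylene end, and C3 carries the ester group. The product is a saturated five-membered ring of one sulfur, one oxygen and three carbons. It runs C3, C6, S7, O2, C8 and back to C3, with the ester group still on C3. To get there, C6-C3 and O2-C8 form, C6-S7 drops to a single bond, and so does C3-C8.

The forecaster reasoned that the ester group would polarize the alkene and make C8 the electrophilic end. It expected the negatively charged O2 to close on C8 readily, making O2-C8 the tighter contact at the transition state. It also expected C6-C3 to lag, since that contact would pair the carbon end of partner A with the alkene carbon next to the ester group. The forecaster argued that the barrier would come from the loss of pi bonding and from the distortion needed to bring both ends into bonding range at once. It thought partner A a reactive dipole and expected that to hold the barrier down. The forecaster judged both partners fairly reactive and expected the transition state to sit in the middle of the path.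

A chemist wants three things from the calculation: how far apart the reacting ends stand at the top of the climb, how far the bonding has moved by then, and how much energy it takes to get there. Start with the path itself. The path has a single stage, and the top of it is a saddle point with a single imaginary frequency of 459i cm-1. The reacting atoms form a ring of five atoms there, in an endo arrangement, with the ester carbonyl group s-trans to the reacting C3-C8 double bond.

Now the two contacts, one at a time. The optimised structure has C6-C3 at 2.29 Å at the transition state. The forecast of 2.35 Å for C6-C3 was 0.06 Å too long, which counts as a hit. At the oxygen end of the new ring, the structure shows O2-C8 at 2.05 Å. The forecast of 2.05 Å for O2-C8 was exactly right, which counts as a hit. As a yardstick, the path ends with C6-C3 at 1.54 Å at the product end of the path and O2-C8 at 1.41 Å. Then there is the motion at the top of the climb: C6-C3 makes up 57% of the stretching of the two forming bonds in the imaginary mode, and O2-C8 makes up 43% of the stretching of the two forming bonds in the imaginary mode.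

How far has the bonding moved by this point? By bond order is meant the Wiberg bond order in the IAO basis, by charge the IAO charge, at B3LYP-D3(BJ)/def2-SVP. The two new bonds stand at a bond order of 0.34 for C6-C3 at the transition state and a bond order of 0.39 for O2-C8. The bonds that have to give way stand at a bond order of 1.40 for C6-S7 and a bond order of 1.47 for C3-C8, while S7-O2, which is drawn as a single bond and stays single in the product, stands at a computed bond order of 1.14. As a share of the whole change, C6-C3 has made 33% of its change in bond order, and O2-C8 has made 39% of its change in bond order. The two forming bonds have made 36% of their change in bond order on average. The blind forecast that the transition state would be central does not hold: this is an early transition state.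

On the frontier orbitals of the two partners, the gap from the HOMO of partner A to the LUMO of partner B at B3LYP-D3(BJ)/def2-SVP, 5.8 eV, is larger than the gap from the HOMO of partner B to the LUMO of partner A at B3LYP-D3(BJ)/def2-SVP, 5.3 eV.

That leaves the energy, the number anyone planning to make this ring will turn to. What follows is electronic energy at ωB97M-V/def2-TZVP on geometries from B3LYP-D3(BJ)/def2-SVP in the gas phase wherever nothing else is named, with each barrier counted from the complex of the two partners. Across the step from end to end, the calculation finds a reaction energy of -30.6 kcal/mol in electronic energy between the minima at the two ends of the path at ωB97M-V/def2-TZVP//B3LYP-D3(BJ)/def2-SVP in the gas phase. For the climb itself, the calculation gives a barrier in electronic energy above the complex of the two partners at ωB97M-V/def2-TZVP//B3LYP-D3(BJ)/def2-SVP in the gas phase that comes to 22.2 kcal/mol. The blind forecast of 13.0 kcal/mol for the barrier in electronic energy above the complex of the two partners at ωB97M-V/def2-TZVP//B3LYP-D3(BJ)/def2-SVP in the gas phase was 9.2 kcal/mol too low.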